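The bonds to be made and broken are read from the labelled reaction `Cl[C:6]#[N+:5][O-:3].CC[CH:9]=[S:2]>>CC[C@H:9]1[O:3][N:5]=[C:6](Cl)[S:2]1`. The step drawn here, read from left to right, is a 1,3-dipolar cycloaddition of a nitrile oxide to a thiocarbonyl group. On the reactant side stands the nitrile oxide `[O-:3][N+:5]#[C:6]Cl`, whose C6 carries a chlorine atom and a triple bond to N5; N5 bears the formal positive charge and its neighbour O3 the formal negative one. The thioaldehyde `CC[CH:9]=[S:2]` is the second reactant: C9 carries an ethyl group and one hydrogen and is double-bonded to S2. The product `CC[C@H:9]1[O:3][N:5]=[C:6](Cl)[S:2]1` is a neutral five-membered ring of C9, O3, N5, C6 and S2. C6-S2 and O3-C9 are the two new bonds. S2-C9 drops to a single bond, and C6-N5, triple in the nitrile oxide, is a double bond in the ring. C9 is a stereocentre in the product, drawn as a single enantiomer. By reaction energy is meant the difference between the separate, relaxed molecules of the two sides; the comparison is of electronic energies in the gas phase; the two levels differ in how the energy is computed, not in the structures: the geometries are those of B3LYP-D3(BJ)/def2-SVP. The reaction energy of this step is -55.6 kcal/mol at M06-2X/def2-TZVP, -58.5 kcal/mol at ωB97M-V/def2-TZVP; the shift is -2.9 kcal/mol. Among the 71 steps counted for this class, the same change of level shifts the reaction energy by -3.2 kcal/mol in the median, by -4.5 kcal/mol to -2.2 kcal/mol in eight of ten; this step, one of those counted, lies inside that span. Given a further step of the class, take 3.2 kcal/mol off its reaction energy at M06-2X/def2-TZVP to estimate the one at ωB97M-V/def2-TZVP, with a margin of 1.3 kcal/mol, as far as that span reaches from the median; the margin is on the shift between the two levels alone, not on how accurate either level is. This step by the rule: -55.6 kcal/mol less 3.2 kcal/mol comes to -58.8 kcal/mol, where ωB97M-V/def2-TZVP gives -58.5 kcal/mol; the difference, 0.3 kcal/mol, is inside the margin.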